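Student: You keep saying "the barrier" of this step, but which number is that?

Tutor: Let us begin with the drawings. In `C[C:4]#[N+:8][S-:6]` a methyl group sits on C4, C4 is triply bonded to N8, N8 carries a positive formal charge, and S6 at the end of the chain carries the negative one. In `c1csc([CH:7]=[O:9])c1` C7 is the aldehyde carbon: it bears a hydrogen and a thiophene ring, and it is doubly bonded to O9. The two partners join into `C[C:4]1=[N:8][S:6][O:9][C@@H:7]1c1cccs1`. C4-C7 and S6-O9 are the two new bonds. C7-O9 drops to a single bond. C4-N8 is drawn triple on one side and double on the other. The product as drawn holds a five-membered ring.

As drawn, from left to right, this step is a 1,3-dipolar cycloaddition of a nitrile sulfide to a carbonyl group.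

This way round is computed here as a rival to the other one; whether partners of these two kinds take it in an experiment is not said here.

So what stands open? How high is the saddle point between these partners? What number does it take in each kind of energy? And where does the step end?

One convention comes now: what follows is electronic energy at ωB97M-V/def2-TZVP on geometries from B3LYP-D3(BJ)/def2-SVP in the gas phase wherever nothing else is named, with each barrier counted from the separated molecules. For this saddle point the calculation finds a barrier in electronic energy above the separated molecules at ωB97M-V/def2-TZVP//B3LYP-D3(BJ)/def2-SVP in the gas phase that comes to 19.6 kcal/mol.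

Student: What changes once zero-point energy counts?

Tutor: The saddle point then carries a barrier in electronic energy with zero-point energy above the separated molecules at ωB97M-V/def2-TZVP//B3LYP-D3(BJ)/def2-SVP in the gas phase that comes to 20.5 kcal/mol.

Student: And enthalpy?

Tutor: Enthalpy comes next, with a barrier in enthalpy above the separated molecules at ωB97M-V/def2-TZVP//B3LYP-D3(BJ)/def2-SVP in the gas phase that comes to 19.9 kcal/mol.

Student: Is free energy a different thing again?

Tutor: The free energy of activation is the difference in free energy between the saddle point and the separated molecules, the quantity tied to a rate constant. For this step the calculation reports a barrier in free energy (harmonic, 1 atm) above the separated molecules at ωB97M-V/def2-TZVP//B3LYP-D3(BJ)/def2-SVP in the gas phase that comes to 32.1 kcal/mol.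

Student: How big is the jump from the electronic number?

Tutor: Going from electronic energy to free energy (harmonic, 1 atm) at B3LYP-D3(BJ)/def2-SVP in the gas phase raises the barrier, counted from the separated molecules, by 12.5 kcal/mol.

Student: Does the treatment of the low modes enter as well?

Tutor: It does, and that choice gives a barrier in free energy (low modes after Grimme, 1 atm) above the separated molecules at ωB97M-V/def2-TZVP//B3LYP-D3(BJ)/def2-SVP in the gas phase that comes to 33.1 kcal/mol.

Student: And the standard state?

Tutor: Keep the harmonic treatment, turn to the other standard state, and the calculation has a barrier in free energy (harmonic, 1 M) above the separated molecules at ωB97M-V/def2-TZVP//B3LYP-D3(BJ)/def2-SVP in the gas phase that comes to 30.2 kcal/mol. With the low modes after Grimme on that same standard state, the saddle point carries a barrier in free energy (low modes after Grimme, 1 M) above the separated molecules at ωB97M-V/def2-TZVP//B3LYP-D3(BJ)/def2-SVP in the gas phase that comes to 31.2 kcal/mol.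

Student: Where does the step lead?

Tutor: The path shows a reaction energy in electronic energy between the minima at the two ends of the path at B3LYP-D3(BJ)/def2-SVP in the gas phase that comes to -0.8 kcal/mol. It ends with a reaction energy in electronic energy between the minima at the two ends of the path at ωB97M-V/def2-TZVP//B3LYP-D3(BJ)/def2-SVP in the gas phase that comes to -14.5 kcal/mol.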